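`[H]/[N:6]=[C:8](\C)[N:2](N)[CH:3](C)C`

Two bonds have to be dealt with: C3-N6 forms and C3-N2 breaks. The reaction is `[H]/[N:6]=[C:8](\C)[N:2](N)[CH:3](C)C>>C/[C:8]([NH:6][CH:3](C)C)=[N:2]\N`. In the reactant `[H]/[N:6]=[C:8](\C)[N:2](N)[CH:3](C)C`, C3 is the central carbon of an isopropyl group and is bonded to N2. N2 also bears an amino group and is bonded to C8. C8 bears a methyl group and is drawn with a double bond to N6, which carries one hydrogen. In the product `C/[C:8]([NH:6][CH:3](C)C)=[N:2]\N`, the isopropyl group stands on N6, and the drawn double bond lies between C8 and N2. So N2-C8 rises to a double bond, and C8-N6 drops to a single bond. The four reacting atoms, C3, N2, C8 and N6, form a ring of four at the transition state.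

What has to be known about that ring? To begin with, how distant is C3 from each nitrogen there? The calculation gives 2.25 Å for C3-N6 and 2.29 Å for C3-N2 at the transition state.

Distances alone do not tell how much bonding is present, and that calls for a definition: charges are IAO charges and bond orders are Wiberg bond orders in the IAO basis, at B3LYP-D3(BJ)/def2-SVP on the data set's geometries. With that in hand, the calculation gives a bond order of 0.38 for C3-N6 at the transition state and a bond order of 0.32 for C3-N2. What do the two bonds within the amidine frame look like in the same picture? The calculation finds a bond order of 1.43 for N2-C8 and a bond order of 1.49 for C8-N6.

Which of the two bonds to C3 has made the greater share of its change? According to the calculation, at the transition state, C3-N2 is further along than C3-N6. In shares, C3-N6 stands at 37% of its change in bond order at the transition state, and C3-N2 stands at 67% of its change in bond order. Does the saddle point look like one side or the other? By the calculated bond orders, the two forming and breaking bonds have made 52% of their change in bond order on average, and this is a central transition state.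

Does C3 carry charge while it is held by two partial bonds? The calculation puts 0.06 e on C3 at the transition state, beside -0.29 e on N2 and -0.52 e on N6.

Only now does the question of cost make sense, and it needs a convention: the level is B3LYP-D3/TZVP in the gas phase and the energies are given in electronic energy, unless something else is named; a barrier is counted from the reactant as the data set optimised it on its own. Bond orders and charges are ours, at B3LYP-D3(BJ)/def2-SVP on the geometries of the RGD1 data set; the energies are that set's own, at B3LYP-D3/TZVP; the set assigned the saddle point to this reaction with a trained classifier, and it reports no path followed from it at a DFT level. How high is the climb? The calculation gives a barrier in electronic energy at B3LYP-D3/TZVP in the gas phase (above the reactant as the data set optimised it on its own) that comes to 62.6 kcal/mol. How do the two sides compare? The calculation gives a -2.6 kcal/mol reaction energy in electronic energy at B3LYP-D3/TZVP in the gas phase (between the molecules of the two sides, each as the data set optimised it on its own). And the way back? For that the calculation gives a reverse barrier in electronic energy at B3LYP-D3/TZVP in the gas phase (above the product as the data set optimised it on its own) that comes to 65.2 kcal/mol.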